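Notes to self on one pair of ring openings. The 4-cyanophenyl member: `C[C:6]1(C)[CH:8]=[CH:2][C:3](c2ccc(C#N)cc2)=[CH:9][S:7]1>>C[C:6](C)=[CH:8]/[CH:2]=[C:3](/c1ccc(C#N)cc1)[CH:9]=[S:7]`. The ethyl member: `CC[C:3]1=[CH:9][S:7][C:6](C)(C)[CH:8]=[CH:2]1>>CC/[C:3]([CH:9]=[S:7])=[CH:2]/[CH:8]=[C:6](C)C`.

The pair shown is made of two reactions of a single class: from left to right as drawn, a six-electron ring opening of a 2H-thiopyran, in which the bond from sulfur to the saturated ring carbon breaks, to an open-chain thiocarbonyl compound with a cis middle double bond each time.

Same in both reactions: the left-hand side is a six-membered ring holding one sulfur atom, and two methyl groups share its saturated carbon. With labels, the ring runs S7, C6, C8, C2, C3, C9 and back to S7, and C6 is the carbon with the methyl groups. The right-hand side is an open chain with S7 at one end and C6 at the other, and the labelled atoms keep the sequence C6, C8, C2, C3, C9, S7. Now the bond changes, told once for both. S7-C6 breaks, and that link between the two chain ends is gone. S7-C9 rises to a double bond. C6-C8 rises to a double bond. C2-C3 rises to a double bond. C8-C2 drops to a single bond. C3-C9 drops to a single bond.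

The one group changed is the one on C3, on both sides of each reaction. C3 is itself an atom whose bonds change. S7 and C6 lie further off: C9 stands between C3 and S7, while C2 and C8 stand between C3 and C6. In the 4-cyanophenyl member a carbon of the benzene ring is bonded to C3, and the cyano group stands para to that carbon. In the ethyl member the methylene carbon of the ethyl group is bonded to C3.

The four numbers rest on the structures optimised at B3LYP-D3(BJ)/def2-SVP; one definition serves both members: right-hand side less left-hand side, taken between the reactant and the product, each at its lowest located minimum; what is compared throughout is the electronic reaction energy in the gas phase; lower means further towards the negative; at 1.0 kcal/mol or less apart, two reaction energies are too close to call.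

At B3LYP-D3(BJ)/def2-SVP the 4-cyanophenyl member shows a reaction energy of 13.6 kcal/mol, the ethyl member one of 10.5 kcal/mol; the two differ by 3.1 kcal/mol, with the ethyl member the lower.

At B3LYP-D3(BJ)/def2-TZVP the reaction energy of the 4-cyanophenyl member is 13.0 kcal/mol and that of the ethyl member 10.3 kcal/mol: the ethyl member is lower in reaction energy by 2.7 kcal/mol.

The ethyl member's reaction energy less the 4-cyanophenyl member's equals the energy of an exchange on paper, in which the ethyl member's reaction runs forwards and the 4-cyanophenyl member's backwards.

As the level changes, the 4-cyanophenyl member's reaction energy shifts by -0.6 kcal/mol, the ethyl member's by -0.2 kcal/mol: the difference goes from -3.1 kcal/mol to -2.7 kcal/mol, a change of 0.4 kcal/mol.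

The count for this class covers 263 pairs built from 242 reactions: a pair's difference changes by a median of 0.4 kcal/mol, against 0.6 kcal/mol for a reaction energy alone, both as sizes; in eight pairs out of ten the change is 0.7 kcal/mol or less; a lower member is named at B3LYP-D3(BJ)/def2-SVP in 222 pairs; at B3LYP-D3(BJ)/def2-TZVP that member stays lower in 216, gives way in none, and the call is too close in 6; this pair is part of that count.

On a further pair from this class, take the difference as it stands at B3LYP-D3(BJ)/def2-SVP and use that value at B3LYP-D3(BJ)/def2-TZVP: eight pairs out of ten stay within 0.7 kcal/mol; in 216 of the 222 ranked pairs the lower member stays the same; single reaction energies are shifted more, but less than twice as much: 0.6 kcal/mol against 0.4 kcal/mol in the median; whether either level is right in itself, these counts do not say.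

This pair's own difference changes by 0.4 kcal/mol between the two settings, within the rule's 0.7 kcal/mol; the ranking is the same both times: the ethyl member lies lower at B3LYP-D3(BJ)/def2-SVP and at B3LYP-D3(BJ)/def2-TZVP.

How often such an estimate holds was counted on some computed cases of the class; for further cases it may hold less often.

With the geometries unchanged, a better level, ωB97M-V/def2-TZVP, gives reaction energies of +19.5 kcal/mol for the 4-cyanophenyl member and +17.5 kcal/mol for the ethyl member.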